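Take the groups at the reacting atoms, as this step draws them: `N#Cc1ccc(-c2cn[c:8]([N:9]=[N+:3]=[N-:5])[n:4]c2)cc1>>N#Cc1ccc(-c2cn[c:8]3[n:9][n:3][n:5][n:4]3c2)cc1`. As drawn, from left to right, this step is an azide-tetrazole ring closure. What sits on C8? C8 is a carbon of a pyrimidine ring, and it carries the azide chain through N9, which continues to N3 and ends at N5. As drawn, N3 bears a formal positive charge and N5 a formal negative charge. What stands next to C8? Two ring nitrogens flank it, N4 on one side and an unlabelled nitrogen on the other. The ring carbon para to C8 carries a phenyl ring, and that phenyl ring has a cyano group para to the bond between the two rings. Which atoms have to meet? You want N5, the end of the azide chain, and N4, the ring nitrogen beside C8. Count along the chain between them: N5, N3, N9, C8, N4. The bond N4-N5 forms and closes that chain into a five-membered ring, and C8-N9 gains double-bond character. What is new in the product? You now have a tetrazole ring fused to the pyrimidine ring, the two rings sharing the bond between C8 and N4. Both formal charges are gone from the drawing, and N4 now bears three ring bonds, to C8, to N5 and to its ring carbon. The geometries come from B3LYP-D3(BJ)/def2-SVP; the barriers, electronic energies in the gas phase, count from the reactant at its lowest located minimum. At M06-2X/def2-TZVP this step's barrier is 28.0 kcal/mol, at ωB97M-V/def2-TZVP 24.4 kcal/mol: a move by -3.6 kcal/mol. For that change the class's median is -3.4 kcal/mol over 430 steps computed alike; eight of ten lie between -3.6 kcal/mol and -2.9 kcal/mol; this step lies at the lower edge of that span. The barrier at M06-2X/def2-TZVP with the class's median added came within 0.5 kcal/mol of the barrier at ωB97M-V/def2-TZVP in eight of ten or more of these steps: allow for as much on a next step of the class. With no median added, this step's two barriers, 28.0 kcal/mol and 24.4 kcal/mol, are 3.6 kcal/mol apart; the sum with the median, 24.6 kcal/mol, is 0.2 kcal/mol off, within the allowance. This step is one of the 430 steps counted.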